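`C=C(O)[CH:9]([O:2]C)[C-:1]=[NH2+:5]`

Student: How high is the barrier when the methoxy group shifts from C9 to C1 in `C=C(O)C([C-]=[NH2+])OC`, and how close did a forecast from the structures alone come?

Tutor: Let us begin with what the forecaster had in hand. It saw the drawn structures of both sides, the list of bonds that change, the method and the medium. It saw no number of the calculation: no energy, no length, no bond order.

The structures themselves say this. In the reactant `C=C(O)[CH:9]([O:2]C)[C-:1]=[NH2+:5]`, C9 carries the methoxy oxygen O2 and is bonded to C1, which is drawn with a formal negative charge beside a positively charged N5. In the product `C=C(O)/[CH:9]=[C:1](/[O:2]C)[NH2:5]`, both formal charges are gone and O2 stands on C1. Between the two pictures C9-O2 breaks and C1-O2 forms. The drawn C1-C9 bond rises to a double bond, and the drawn C1-N5 bond drops to a single bond. At the saddle point C1, C9 and O2 make up a ring of three atoms.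

Now the reasoning of the forecaster. It reasoned that the product should lie much lower in energy than the reactant, since the separated charges would vanish and a new conjugated double bond would appear. From this pull the forecaster concluded that the transition state should look like the reactant. The breaking bond was expected to be only moderately stretched, and the forming bond was expected to be long still. On the barrier, the forecaster argued that oxygen should be a reluctant migrating group. It thought that the amino group would feed electrons into C1 and so would weaken the drive for the shift. Against that, the forecaster reasoned that the enol group next to C9 could support positive character developing there. Weighing these against the pull of the product, the forecaster expected a barrier of middling height.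

Next, what the calculation gives, geometry first. The saddle point shows lengths of 1.96 Å for C9-O2 and 1.97 Å for C1-O2 at the transition state. A word on definitions: the charges are IAO charges and the bond orders are of Wiberg's kind, in the IAO basis, at B3LYP-D3(BJ)/def2-SVP on the data set's geometries. In these terms the three-membered ring has C9-O2 with a bond order of 0.43 at the transition state and C1-O2 with a bond order of 0.40. The two bonds around them come out as C1-C9 with a bond order of 1.35 and C1-N5 with a bond order of 1.45. On how far each changing bond has come: C9-O2 has made 58% of its change in bond order, and C1-O2 has made 35% of its change in bond order. As a single figure, on average the two forming and breaking bonds stand at 46% of their change in bond order. The calculation puts -0.44 e on O2.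

Now the energies, and a convention for them: unless something else is named, an energy here is an electronic energy at B3LYP-D3/TZVP in the gas phase, and a barrier is counted from the reactant as the data set optimised it on its own. Bond orders and charges are ours, at B3LYP-D3(BJ)/def2-SVP on the geometries of the RGD1 data set; the energies are that set's own, at B3LYP-D3/TZVP; the set assigned the saddle point to this reaction with a trained classifier, and it reports no path followed from it at a DFT level. The data set lists this step in the opposite direction: the side told here as the reactant is the one that it lists as the product, and the barrier told here is counted from the data set's own energies of the saddle point and of that side. For the shift itself the calculation gives a barrier in electronic energy at B3LYP-D3/TZVP in the gas phase (above the reactant as the data set optimised it on its own) that comes to 45.1 kcal/mol. Between the two sides it gives a -44.5 kcal/mol reaction energy in electronic energy at B3LYP-D3/TZVP in the gas phase (between the molecules of the two sides, each as the data set optimised it on its own). For the way back the calculation gives an 89.6 kcal/mol reverse barrier in electronic energy at B3LYP-D3/TZVP in the gas phase (above the product as the data set optimised it on its own).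

That leaves the verdicts, item by item. On the barrier: the blind forecast of 28.0 kcal/mol for the barrier in electronic energy at B3LYP-D3/TZVP in the gas phase (above the reactant as the data set optimised it on its own) was 17.1 kcal/mol too low. On the look of the saddle point: the blind forecast that the transition state would be early does not hold: the saddle point is central. On the breaking bond: the blind forecast of 1.80 Å for C9-O2 at the transition state was 0.16 Å too short. On the forming bond: the forecast of 1.98 Å for C1-O2 was 0.01 Å too long, which counts as a hit.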